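In the reactant `C[C:3](=[O:4])[C@@H:6](C1CCC1)[SiH:5](C)C`, C6 carries a hydrogen, a cyclobutyl ring and a dimethylsilyl group whose silicon, Si5, also bears a hydrogen, and C6 is bonded to the carbonyl carbon C3, which bears a methyl group and the doubly bonded oxygen O4. The product is `C/[C:3]([O:4][SiH:5](C)C)=[CH:6]/C1CCC1`. As drawn, from left to right, this step is a 1,3-shift of a silyl group from carbon to oxygen. The reactant is a ketone with silicon on the carbon next to the carbonyl group, and C6 is its one stereocentre. The product is a silyl enol ether, in which O4 links C3 to Si5 and a double bond joins C3 and C6. On the product side Si5-O4 is the new bond, and Si5-C6 is gone: Si5 passes from C6 to O4. In the same step C3-O4 drops to a single bond, and C6-C3 rises to a double bond. In the product C6 bears the cyclobutyl ring and a hydrogen beside its double bond, and it is a stereocentre no more. That double bond is drawn with O4 and the cyclobutyl ring on the same side and the methyl group on the side opposite the ring. Each reaction energy is taken between the reactant and the product, each at its lowest located minimum; electronic energies in the gas phase are used throughout; the geometries come from B3LYP-D3(BJ)/def2-SVP and stay the same at both levels. For this step the calculation gives a reaction energy of -8.1 kcal/mol at B3LYP-D3(BJ)/def2-SVP and of -11.2 kcal/mol at B3LYP-D3(BJ)/def2-TZVP: the reaction energy shifts by -3.1 kcal/mol. Within the class, over 203 counted steps, the median shift is -2.5 kcal/mol, with eight of ten between -3.3 kcal/mol and -1.8 kcal/mol; this step, one of those counted, lies inside that span. As to a further step of the class, take 2.5 kcal/mol off its reaction energy at B3LYP-D3(BJ)/def2-SVP to estimate the one at B3LYP-D3(BJ)/def2-TZVP, usually to within 0.8 kcal/mol, that span's farthest reach from its median; the margin tells how well the one level can stand in for the other in this class, not how accurate either is. On this step: -8.1 kcal/mol less 2.5 kcal/mol gives -10.6 kcal/mol, where B3LYP-D3(BJ)/def2-TZVP gives -11.2 kcal/mol, 0.6 kcal/mol away, inside the margin.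

How often such an estimate holds was counted on some computed cases of the class; for further cases it may hold less often.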